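Which bonds have to be made and broken in `FC(F)(F)c1cccc([C@H:8]2[CH:3]=[CH:1][O:9]2)c1>>FC(F)(F)c1cccc(/[CH:8]=[CH:3]/[CH:1]=[O:9])c1`? O9-C8 breaks, and it is the one bond lost outright. No new bond forms between atoms that stand apart in the reactant. The other three changes are changes of order between atoms already joined: O9-C1 rises to a double bond, C3-C8 rises to a double bond, and C1-C3 drops to a single bond.

What does the starting structure hold? In `FC(F)(F)c1cccc([C@H:8]2[CH:3]=[CH:1][O:9]2)c1` the ring has four atoms: C8, C3, C1 and O9. O9 is joined to both C8 and C1, and C1 carries the ring's double bond to C3. C8 is a stereocentre, bearing one hydrogen, C3, O9 and an aryl ring. That aryl ring holds a trifluoromethyl group meta to C8.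

What does the product hold? In `[O:9]=[CH:1]/[CH:3]=[CH:8]/c1cccc(C(F)(F)F)c1` the ring of the reactant is gone, and a chain runs from O9 through C1 and C3 to C8. O9 stays attached to C1, which is now an aldehyde carbon with O9 as its carbonyl oxygen. Next to it stands the C3-C8 double bond, drawn with the E arrangement, and C8 still bears the aryl ring. The stereocentre at C8 is gone. The aryl ring and its trifluoromethyl group are drawn alike on both sides.

Does the count of bonds balance? Across the four atoms that change, the drawn bond orders add up to five on each side. The two bonds that gain order are paid for by the two that lose it. Nothing enters and nothing leaves: reactant and product are isomers, and one molecule reorganises in a single step.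

How high is the barrier to this ring opening?

Energies are electronic, at B3LYP-D3(BJ)/def2-SVP; the barrier is counted from the minimum at the reactant end of the path; each number in a solvent rests on single points at the gas-phase geometries and is set against the gas phase; 0.5 kcal/mol or less counts as about the same. In the calculation the opening of the ring has a barrier of 17.5 kcal/mol in the gas phase.

In the conductor-like model acetonitrile lowers the barrier by 1.5 kcal/mol and toluene lowers it by 0.8 kcal/mol. In SMD acetonitrile lowers the barrier by 1.2 kcal/mol and toluene lowers it by 0.6 kcal/mol. The conductor-like model and SMD lie within 0.5 kcal/mol of each other in the barrier, for each solvent.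

The charges are IAO charges. The labelled atoms are C1, C3, C8 and O9, the ring atoms of the reactant as drawn, and at them O9-C8 breaks, O9-C1 and C3-C8 each rise to a double bond, and C1-C3 drops to a single bond. The labelled atoms bear 0.16 e more charge, whatever its sign, at the transition state than at the reactant end of the path. Of every 100 steps computed alike whose labelled atoms bear over 0.10 e more charge, signs aside, at the transition state, acetonitrile in the conductor-like model lowers the barrier in 64, leaves it about the same in 21 and raises it in 15: this step is one of the 64 with the lower barrier; in SMD acetonitrile lowers this step's barrier.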